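`C[C:6]#[N+:2][O-:4].COB(OC)[C:9]#[CH:8]>>COB(OC)[c:9]1[c:6](C)[n:2][o:4][cH:8]1`

`Br[C:6]#[N+:2][O-:4].COB(OC)[C:9]#[CH:8]>>COB(OC)[c:9]1[c:6](Br)[n:2][o:4][cH:8]1`

Taken from left to right as drawn, each of the two reactions is a 1,3-dipolar cycloaddition of a nitrile oxide to an alkyne.

The methyl member and the bromo member have the same alkyne on the left-hand side: C9 and C8 are joined by a triple bond, C8 carries a hydrogen atom, and C9 carries a boron atom with two methoxy groups. The partner in each member is a nitrile oxide, a chain of C6, N2 and O4 with a triple bond between C6 and N2, a formal positive charge on N2 and a formal negative charge on O4. The right-hand side of each member is a single molecule with a five-membered ring, which runs from C6 through N2, O4, C8 and C9 back to C6. Two bonds stand there that the left-hand side does not have: C6-C9 and O4-C8, each a new bond between the two partners. No bond between the labelled atoms is gone. C6-N2 and C9-C8, triple bonds on the left-hand side, are double bonds of the ring on the right-hand side, and the formal charges are gone. The one group that is changed is the group on C6: a methyl group in the methyl member, a bromine atom in the bromo member. On each side of both reactions this group is bonded directly to C6, an atom whose bonds change.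

Either member's reaction energy is a difference between the separate, relaxed molecules of the two sides: right-hand side less left-hand side; the structures of reactants and products were optimised once, at B3LYP-D3(BJ)/def2-SVP, and both levels use them; the four reaction energies are electronic energies, computed for the gas phase; which member has the lower, that is the more negative, reaction energy is said only for differences above 1.0 kcal/mol.

For the reaction energy at B3LYP-D3(BJ)/def2-SVP the calculation returns -78.2 kcal/mol for the methyl member and -84.4 kcal/mol for the bromo member: the bromo member is lower in reaction energy by 6.2 kcal/mol.

The methyl member has a reaction energy of -72.4 kcal/mol at B3LYP-D3(BJ)/def2-TZVP, the bromo member one of -79.5 kcal/mol, so that the bromo member lies 7.1 kcal/mol lower.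

The bromo member's reaction energy less the methyl member's equals the energy of an exchange on paper, in which the bromo member's reaction runs forwards and the methyl member's backwards.

The step from B3LYP-D3(BJ)/def2-SVP to B3LYP-D3(BJ)/def2-TZVP changes the reaction energy of the methyl member by +5.8 kcal/mol and that of the bromo member by +4.9 kcal/mol; the difference was -6.2 kcal/mol and becomes -7.1 kcal/mol: a change of 0.9 kcal/mol.

For 245 counted pairs from 172 reactions of the class, this change of level shifts a reaction energy by 6.1 kcal/mol and the difference within a pair by 0.4 kcal/mol, median sizes; in eight pairs out of ten the difference changes by at most 0.9 kcal/mol; a lower member is named at B3LYP-D3(BJ)/def2-SVP in 156 pairs; at B3LYP-D3(BJ)/def2-TZVP that member stays lower in 144, gives way in none, and the call is too close in 12; this pair was itself counted for the class.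

Looking ahead to the next pair of this class, estimate the difference at B3LYP-D3(BJ)/def2-TZVP by the one at B3LYP-D3(BJ)/def2-SVP; eight times out of ten the two lie within 0.9 kcal/mol; in 144 of the 156 ranked pairs the lower member stays the same; single reaction energies are shifted at least twice as much, 6.1 kcal/mol against 0.4 kcal/mol in the median; what is measured is the change of level, not the error of either level.

This pair's own difference changes by 0.9 kcal/mol between the two settings, within the rule's 0.9 kcal/mol; the bromo member stays the lower member, at B3LYP-D3(BJ)/def2-SVP and at B3LYP-D3(BJ)/def2-TZVP.

How often such an estimate holds was counted on some computed cases of the class; for further cases it may hold less often.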